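`N[C:6](N)=[CH:9]C[NH:5][C:8](=O)O`

I start with the ring in which the bonds change. At the saddle point the reacting atoms N5, C8, C6 and C9 form a ring of four atoms. I read the step off the drawing: `N[C:6](N)=[CH:9]C[NH:5][C:8](=O)O>>N[C:6](N)([C:8](=O)O)[CH:9]1C[NH:5]1`.

The reactant is `N[C:6](N)=[CH:9]C[NH:5][C:8](=O)O`. N5 carries the carboxyl carbon C8. C6 carries two amino groups and is drawn with a double bond to C9. One methylene group links C9 to N5.

Now the changes, one at a time. N5-C8 breaks. C8-C6 forms, so the carboxyl group ends on the carbon with the two amino groups. N5-C9 forms. N5, C9 and the methylene carbon are then joined in a circle, so the product `N[C:6](N)([C:8](=O)O)[CH:9]1C[NH:5]1` holds a three-membered ring with nitrogen in it. C6-C9 drops to a single bond. That is two bonds made and one bond broken in the same step.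

The structures of the saddle point and of the minima on both sides were optimised at B3LYP-D3(BJ)/def2-SVP. Every other level is a single point on those structures.

What do I want to know? How high is the barrier at the level of the geometries? What does each of the other two levels give for it? And what do they give for the reaction energy?

I fix the convention before any energy: unless something else is named, an energy here is an electronic energy at B3LYP-D3(BJ)/def2-SVP in the gas phase, and a barrier is counted from the minimum at the reactant end of the path.

Barriers come next, level by level: keeping the structures of the saddle point and of the minima on both sides as B3LYP-D3(BJ)/def2-SVP gave them, the barrier in electronic energy above the minimum at the reactant end of the path in the gas phase is 84.4 kcal/mol at B3LYP-D3(BJ)/def2-SVP, 83.8 kcal/mol at M06-2X/def2-TZVP and 81.8 kcal/mol at ωB97M-V/def2-TZVP.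

Now the reaction energies, in the same order of levels. For the geometries' own level the calculation finds a 30.1 kcal/mol reaction energy in electronic energy between the minima at the two ends of the path at B3LYP-D3(BJ)/def2-SVP in the gas phase. The next level has a 23.6 kcal/mol reaction energy in electronic energy between the minima at the two ends of the path at M06-2X/def2-TZVP//B3LYP-D3(BJ)/def2-SVP in the gas phase. The third comes out with a 24.3 kcal/mol reaction energy in electronic energy between the minima at the two ends of the path at ωB97M-V/def2-TZVP//B3LYP-D3(BJ)/def2-SVP in the gas phase.

Then the shifts of the barrier against the starting level. In electronic energy in the gas phase, the change from B3LYP-D3(BJ)/def2-SVP to M06-2X/def2-TZVP//B3LYP-D3(BJ)/def2-SVP moves the barrier, counted from the minimum at the reactant end of the path, by 0.6 kcal/mol, which counts as about the same. In electronic energy in the gas phase, the change from B3LYP-D3(BJ)/def2-SVP to ωB97M-V/def2-TZVP//B3LYP-D3(BJ)/def2-SVP lowers the barrier, counted from the minimum at the reactant end of the path, by 2.6 kcal/mol.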